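Two bonds have to be made in `Br[c:8]1[cH:7][cH:9]o[cH:3]1.C/[N:1]=[CH:6]/c1ccco1>>C[N:1]1[C@@H:3]2O[C@@H:9]([CH:7]=[C:8]2Br)[C@H:6]1c1ccco1`: C9-C6 and C3-N1. No bond is drawn as breaking outright. What else has to change? C6-N1 drops to a single bond. C9-C7 and C8-C3 each drop to a single bond, and C7-C8 rises to a double bond.

A careful look at the drawn structures comes next. In `Br[c:8]1[cH:7][cH:9]o[cH:3]1`, C3 and C9 are the two ring carbons bonded to the oxygen, and the bromine stands on C8, next to C3. In `C/[N:1]=[CH:6]/c1ccco1`, N1 carries a methyl group and C6 carries a furan ring. In `C[N:1]1[C@@H:3]2O[C@@H:9]([CH:7]=[C:8]2Br)[C@H:6]1c1ccco1`, the oxygen bridges C3 and C9.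

As drawn, from left to right, this step is a hetero-Diels-Alder reaction of a diene with a heterodienophile.

What has to be known before a barrier can be quoted at all? To begin with, the structures it belongs to. The saddle point and the minima on both sides were optimised at B3LYP-D3(BJ)/def2-SVP. At the saddle point the reacting atoms form a ring of six atoms, and the shape is endo. Every other level here is a single point on those geometries. Two questions stay open. How far does the barrier differ from level to level on these fixed structures? And what is the reaction energy at each level?

One convention comes ahead of any energy: here the level is B3LYP-D3(BJ)/def2-SVP in the gas phase, energies are told in electronic energy and a barrier is measured from the separated molecules, save where something else is named.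

Take the other levels one functional at a time, and ask of each what it does to the barrier. What does the first of them do? With B3LYP-D3(BJ)/def2-SVP as the reference, M06-2X/6-31G(d)//B3LYP-D3(BJ)/def2-SVP moves the barrier, counted from the separated molecules, by no more than 0.7 kcal/mol, in electronic energy in the gas phase: the two values count as about the same. And the second? With B3LYP-D3(BJ)/def2-SVP as the reference, ωB97M-V/def2-TZVP//B3LYP-D3(BJ)/def2-SVP gives a barrier, counted from the separated molecules, that is 3.6 kcal/mol higher, in electronic energy in the gas phase. One level remains to be asked about. With B3LYP-D3(BJ)/def2-SVP as the reference, ωB97X-D/def2-TZVP//B3LYP-D3(BJ)/def2-SVP gives a barrier, counted from the separated molecules, that is 6.5 kcal/mol higher, in electronic energy in the gas phase.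

A shift is a difference, and it leaves the height itself open. How high is the barrier at each level? Keeping the structures of the saddle point and of the minima on both sides as B3LYP-D3(BJ)/def2-SVP gave them, the barrier in electronic energy above the separated molecules in the gas phase is 25.1 kcal/mol at B3LYP-D3(BJ)/def2-SVP, 25.8 kcal/mol at M06-2X/6-31G(d), 28.7 kcal/mol at ωB97M-V/def2-TZVP and 31.6 kcal/mol at ωB97X-D/def2-TZVP.

Now the two ends of the path: what separates the product from the starting molecules? The optimised structures themselves yield a reaction energy of 0.7 kcal/mol at B3LYP-D3(BJ)/def2-SVP in the gas phase, in electronic energy, between the separate, relaxed molecules of the two sides. The first single point brings a reaction energy of -5.3 kcal/mol at M06-2X/6-31G(d)//B3LYP-D3(BJ)/def2-SVP in the gas phase, in electronic energy, between the separate, relaxed molecules of the two sides. The second brings a reaction energy of -4.6 kcal/mol at ωB97M-V/def2-TZVP//B3LYP-D3(BJ)/def2-SVP in the gas phase, in electronic energy, between the separate, relaxed molecules of the two sides. The third brings a reaction energy of -1.3 kcal/mol at ωB97X-D/def2-TZVP//B3LYP-D3(BJ)/def2-SVP in the gas phase, in electronic energy, between the separate, relaxed molecules of the two sides.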